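I start with what is drawn. The reactant is `C[C:4](=[C:9]=[O:6])[C:2](C)(O)[CH:8]=O`. C4 carries a methyl group and is doubly bonded to C9, which is doubly bonded to O6: a ketene unit. Next to C4 sits C2. C2 holds a methyl group, a hydroxyl group and the formyl carbon C8. The formyl group is therefore two atoms away from the ketene carbon C9, with C2 and C4 between them.

Now the product, `C/[C:4]([C:9](=[O:6])[CH:8]=O)=[C:2](/C)O`. C8 is bonded to C9. C8 has left C2. That settles the skeleton change: the C9-C8 bond forms and the C2-C8 bond breaks. The formyl group moves from C2 to C9 as a unit, its own oxygen and hydrogen untouched. What else has to change in the drawing? C2-C4 rises to a double bond. C9-C4 drops to a single bond. C9 stays doubly bonded to O6 in both drawings, now as a ketone carbonyl beside the formyl group. The hydroxyl group on C2 ends up on the new double bond, so the product is an enol.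

Then the shape of the saddle point. C8 has to reach from C2 to C9 across C4. Four of the five labelled atoms, C2, C4, C9 and C8, form a ring at the saddle point. O6 lies outside that ring.

The saddle point and the minima on both sides were optimised at B3LYP-D3(BJ)/def2-SVP. The other levels are single points on those structures. I fix my convention: unless something else is named, an energy here is an electronic energy at B3LYP-D3(BJ)/def2-SVP in the gas phase, and a barrier is counted from the minimum at the reactant end of the path.

Two questions are open. How high is the barrier for this formyl shift? How far does the number differ between these levels?

I take the shifts ahead of the barriers, and I begin with the dispersion term. At B3LYP-D3(BJ)/def2-SVP, in electronic energy, the D3(BJ) dispersion term moves the barrier, counted from the minimum at the reactant end of the path, by 0.2 kcal/mol, which counts as about the same.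

Next I change both the functional and the basis set. In electronic energy in the gas phase, the change from B3LYP-D3(BJ)/def2-SVP to M06-2X/def2-TZVP//B3LYP-D3(BJ)/def2-SVP raises the barrier, counted from the minimum at the reactant end of the path, by 1.9 kcal/mol.

One level remains. In electronic energy in the gas phase, the change from B3LYP-D3(BJ)/def2-SVP to ωB97M-V/def2-TZVP//B3LYP-D3(BJ)/def2-SVP raises the barrier, counted from the minimum at the reactant end of the path, by 2.1 kcal/mol.

Now the barriers themselves, same order of levels: keeping the structures of the saddle point and of the minima on both sides as B3LYP-D3(BJ)/def2-SVP gave them, the barrier in electronic energy above the minimum at the reactant end of the path in the gas phase is 55.6 kcal/mol at B3LYP-D3(BJ)/def2-SVP, 55.4 kcal/mol at B3LYP/def2-SVP, 57.4 kcal/mol at M06-2X/def2-TZVP and 57.7 kcal/mol at ωB97M-V/def2-TZVP.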